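Put yourself where the forecaster stood. You have the structures, the bonds that change, the level and the medium, and you have no number from the calculation. Here is the step as drawn: `Clc1ccc([N:8]=[N+:7]=[N-:6])cc1.C=CC(=O)[CH:5]=[CH2:3]>>C=CC(=O)[C@@H:5]1[N:6]=[N:7][N:8](c2ccc(Cl)cc2)[CH2:3]1`. The step drawn here, read from left to right, is a 1,3-dipolar cycloaddition of an azide to an alkene. Partner A is `[N-:6]=[N+:7]=[N:8]c1ccc(Cl)cc1`, which bears N6, N7 and N8, and partner B is `C=CC(=O)[CH:5]=[CH2:3]`, which bears C3 and C5.

What can you read off the drawing alone? N8 carries the chlorine-bearing aryl ring, N6 is the far end of the nitrogen chain, and N7 sits between them. C3 is the terminal methylene end of one vinyl group, C5 is its inner carbon, and the carbonyl group stands on C5 with the second vinyl group beyond it. Two bonds form, N8-C3 and N6-C5, and a ring of five atoms closes. N8-N7 drops to a single bond, and so does C3-C5.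

What would somebody make of that with no computer at hand? The forecaster judged the aryl azide a sluggish partner and the alkene an ordinary one, and it expected a barrier to suit. The forecaster reasoned that the acyl group would make C5 the harder end to reach. N6-C5 should then be the longer contact at the saddle point, and N8-C3 should be the shorter one. The forecaster pictured a central saddle point, neither early nor late.

Now open the calculation and go straight to the saddle point. Take the contact at C3. The optimised structure has an N8-C3 distance of 2.05 Å at the transition state. The forecast of 2.15 Å for N8-C3 turned out 0.10 Å too long, which counts as a hit. Now look across the forming ring, at the contact on C5. There the same structure shows an N6-C5 distance of 2.24 Å. The forecast of 2.30 Å for N6-C5 turned out 0.06 Å too long, which counts as a hit.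

How far have these bonds come at that point? You need a yardstick for that question, and here it is: the charges are IAO charges and the bond orders are of Wiberg's kind, in the IAO basis, at B3LYP-D3(BJ)/def2-SVP. The two contacts show N8-C3 with a bond order of 0.38 at the transition state and N6-C5 with a bond order of 0.31. N8-C3 has covered 39% of the way to its product bond order, and N6-C5 has covered 31% of the way to its product bond order. The two forming bonds have made 35% of their change in bond order on average. As for where the saddle point sits along the path, the blind forecast that the transition state would be central does not hold: the saddle point is early. The multiple bonds of the two partners stand at N8-N7 with a bond order of 1.38 at the transition state, C3-C5 with a bond order of 1.49 and N6-N7 with a bond order of 2.13. The path runs on to an N8-C3 distance of 1.46 Å at the product end of the path and an N6-C5 distance of 1.49 Å. The path has a single stage.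

And what do the charges look like on the atoms that bond? Start on the azide. N8 carries -0.25 e on N8 at the reactant end of the path and -0.15 e on N8 at the transition state. N6 carries -0.17 e on N6 at the reactant end of the path and -0.13 e on N6 at the transition state. Then turn to the alkene. C3 carries -0.22 e on C3 at the reactant end of the path and -0.20 e on C3 at the transition state. C5 carries -0.19 e on C5 at the reactant end of the path and -0.21 e on C5 at the transition state.

What does all of this cost? Time for the energies: energies are given in electronic energy at ωB97M-V/def2-TZVP//B3LYP-D3(BJ)/def2-SVP in the gas phase and a barrier is counted from the separated molecules, unless something else is named. For the step as a whole, the calculation gives a reaction energy that comes to -30.8 kcal/mol between the separate, relaxed molecules of the two sides, in electronic energy at ωB97M-V/def2-TZVP//B3LYP-D3(BJ)/def2-SVP in the gas phase.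

Now the climb. How does it break into parts? The 19.3 kcal/mol of electronic energy to distort partner A, the 5.7 kcal/mol of electronic energy to distort partner B and the electronic interaction energy of -15.8 kcal/mol between them add up to the barrier of 9.2 kcal/mol in electronic energy above the separated molecules at B3LYP-D3(BJ)/def2-SVP in the gas phase. Compare the two partners directly: the electronic distortion energy of partner B at B3LYP-D3(BJ)/def2-SVP in the gas phase, 5.7 kcal/mol, is smaller than that of partner A, 19.3 kcal/mol.

Does a surrounding medium shift that climb? At B3LYP-D3(BJ)/def2-SVP, in electronic energy, the SMD (solvation model based on density) continuum model of acetonitrile in place of the gas phase moves the barrier, counted from the separated molecules, by 0.6 kcal/mol: the two values count as about the same. Try the other medium. At B3LYP-D3(BJ)/def2-SVP, in electronic energy, the SMD (solvation model based on density) continuum model of toluene in place of the gas phase moves the barrier, counted from the separated molecules, by 0.8 kcal/mol: the two values count as about the same.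

One question remains for you: how high is the barrier across the methods? On the geometries optimised at B3LYP-D3(BJ)/def2-SVP, the saddle point's and those of the minima on both sides, the barrier in electronic energy above the separated molecules in the gas phase comes to 9.2 kcal/mol at B3LYP-D3(BJ)/def2-SVP, 15.0 kcal/mol at B3LYP/6-31G(d), 12.6 kcal/mol at B3LYP-D3(BJ)/def2-TZVP, 17.1 kcal/mol at M06-2X/def2-TZVP and 14.8 kcal/mol at ωB97M-V/def2-TZVP. The blind forecast of 18.0 kcal/mol for the barrier in electronic energy above the separated molecules at ωB97M-V/def2-TZVP//B3LYP-D3(BJ)/def2-SVP in the gas phase turned out 3.2 kcal/mol too high.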